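Six atoms form the ring in which the bonds change at the saddle point, and the drawn reaction names them: `C[C:3]1=[CH:5][CH:2]=[CH:1]C1.CC(=O)[C:4]#[CH:6]>>CC(=O)[C:4]1=[CH:6][C@:3]2(C)C[C@H:1]1[CH:2]=[CH:5]2`. What can be read from the structures alone? C3, C5, C2 and C1 are a chain of four carbons inside a five-membered ring, and the methylene carbon closes that ring between C1 and C3. C3 bears the methyl group. C4 and C6 are the two alkyne carbons, and C4 bears the acetyl group. On the right, C3-C6 forms and C1-C4 forms. C5-C2 rises to a double bond, and C3-C5 and C2-C1 each drop to a single bond. C6-C4 is drawn triple on the left and double on the right.

The step drawn here, read from left to right, is a Diels-Alder reaction with an alkyne as the dienophile. Turning an acyl group about its bond to the alkyne carbon can give more than one saddle point, and only one of them is given here, so its barrier is not shown to be the lowest; in a check of twelve reactions of ester and ketone alkynes (b3lyp-d3bj with def2-svp, three starts each, one group turned) two or three were found, the next about as high as the lowest on ten.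

A sceptic next asks where the structures come from. The saddle point and the minima on both sides were optimised at B3LYP-D3(BJ)/def2-SVP in the gas phase, and each further level here is a single point on those geometries. How high is the saddle point, what separates the two sides, and how far does each number differ from level to level?

Unless something else is named, an energy here is an electronic energy at B3LYP-D3(BJ)/def2-SVP in the gas phase and a barrier is counted from the separated molecules. The geometry's own level places the saddle point at a 9.4 kcal/mol barrier above the separated molecules, in electronic energy at B3LYP-D3(BJ)/def2-SVP in the gas phase. Between the two sides the calculation finds a reaction energy of -40.6 kcal/mol between the separate, relaxed molecules of the two sides, in electronic energy at B3LYP-D3(BJ)/def2-SVP in the gas phase.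

What does B3LYP/6-31G(d) make of these structures? Here the saddle point stands at a 17.0 kcal/mol barrier above the separated molecules, in electronic energy at B3LYP/6-31G(d)//B3LYP-D3(BJ)/def2-SVP in the gas phase. For the two sides there is a reaction energy of -33.1 kcal/mol between the separate, relaxed molecules of the two sides, in electronic energy at B3LYP/6-31G(d)//B3LYP-D3(BJ)/def2-SVP in the gas phase. How big is the shift against the geometry's own level? Going from B3LYP-D3(BJ)/def2-SVP to B3LYP/6-31G(d)//B3LYP-D3(BJ)/def2-SVP, in electronic energy in the gas phase, raises the barrier, counted from the separated molecules, by 7.6 kcal/mol.

What does a single point at ωB97X-D/def2-SVP bring? It brings a 13.6 kcal/mol barrier above the separated molecules, in electronic energy at ωB97X-D/def2-SVP//B3LYP-D3(BJ)/def2-SVP in the gas phase. The two sides stand apart by a reaction energy of -45.9 kcal/mol between the separate, relaxed molecules of the two sides, in electronic energy at ωB97X-D/def2-SVP//B3LYP-D3(BJ)/def2-SVP in the gas phase. The shift still has to be stated: going from B3LYP-D3(BJ)/def2-SVP to ωB97X-D/def2-SVP//B3LYP-D3(BJ)/def2-SVP, in electronic energy in the gas phase, raises the barrier, counted from the separated molecules, by 4.2 kcal/mol.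

One name remains. What does ωB97M-V/def2-TZVP make of the same structures? The saddle point comes out at a 14.9 kcal/mol barrier above the separated molecules, in electronic energy at ωB97M-V/def2-TZVP//B3LYP-D3(BJ)/def2-SVP in the gas phase. The two sides show a reaction energy of -40.6 kcal/mol between the separate, relaxed molecules of the two sides, in electronic energy at ωB97M-V/def2-TZVP//B3LYP-D3(BJ)/def2-SVP in the gas phase. And the shift for this last single point? Going from B3LYP-D3(BJ)/def2-SVP to ωB97M-V/def2-TZVP//B3LYP-D3(BJ)/def2-SVP, in electronic energy in the gas phase, raises the barrier, counted from the separated molecules, by 5.5 kcal/mol.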